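Which bonds have to be made and broken in `[CH2:9]=[S+:3][O-:7].C[C:2](C)=[CH:6]C(=O)C(F)(F)F>>C[C:2]1(C)[O:7][S:3][CH2:9][C@H:6]1C(=O)C(F)(F)F`? C9-C6 and O7-C2 form, and no bond breaks outright. As drawn, from left to right, this step is a 1,3-dipolar cycloaddition of a sulfine (a thiocarbonyl oxide) to an alkene. Take the sulfine: C9 is a methylene end, double-bonded to S3, and S3 carries a formal positive charge and holds O7, which carries a formal negative charge. Now the alkene: its double bond joins C2 and C6. What sits on these two carbons? C2 bears two methyl groups, and C6 bears one hydrogen and a trifluoroacetyl group, a ketone carbonyl joined to a trifluoromethyl group. C9-S3 drops to a single bond, and C6-C2 drops to a single bond. What do you have at the end? A neutral five-membered ring, running C2, O7, S3, C9, C6 and back to C2. C6 is drawn in that ring with a defined configuration. The zero of every barrier is the separated molecules; the structures are the gas-phase ones throughout, and a solvent model is laid on them in single-point calculations; one level serves throughout, B3LYP-D3(BJ)/def2-SVP, and the energies are electronic. This step's barrier stands at 4.8 kcal/mol in the gas phase and at 7.7 kcal/mol in a conductor-like polarizable continuum model of acetonitrile, a shift of +2.9 kcal/mol with the change of medium. In the class as counted, 492 steps, the median of the shifts is +2.5 kcal/mol, and +1.2 kcal/mol to +3.6 kcal/mol is the span of eight in ten; this step belongs to those counted and lies within that span. Turning to a further step of this class, the barrier in the conductor-like model of acetonitrile is estimated as the one in the gas phase plus 2.5 kcal/mol, plus or minus 1.3 kcal/mol, the farthest that the span runs from its median; that margin is on the change of medium alone; with 1.3 kcal/mol of margin on 2.5 kcal/mol, eight cases of ten share the sign of the shift, while its size runs from +1.2 kcal/mol to +3.6 kcal/mol. Carried out on this step, the rule gives 4.8 kcal/mol plus 2.5 kcal/mol, that is 7.3 kcal/mol, while the conductor-like model of acetonitrile gives 7.7 kcal/mol, a distance of 0.4 kcal/mol, inside the margin; had nothing been added, 2.9 kcal/mol would lie between the two. A basis as small as def2-SVP describes oxidised sulfur poorly. B3LYP-D3(BJ)/def2-SVP puts this step's gas-phase barrier too low: on the same geometries ωB97M-V/def2-TZVP gives 15.5 kcal/mol.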